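`Clc1ccc([C@H:9]([F:4])[CH2:1][SiH3:3])cc1`

Which of Si3-F4, Si3-C1 and C9-F4 are made and which are broken in `Clc1ccc([C@H:9]([F:4])[CH2:1][SiH3:3])cc1>>[F:4][SiH3:3].Clc1ccc([CH:9]=[CH2:1])cc1`, and where does this step stand within its class?

As drawn, from left to right, this step is a four-centre beta-elimination of a 2-substituted ethylsilane.

The reactant, `[F:4][C@H:9]([CH2:1][SiH3:3])c1ccc(Cl)cc1`, is built on a two-carbon chain. C9 carries F4, one hydrogen, the para-chlorophenyl ring and C1, and it is drawn as a stereocentre. C1 carries two hydrogens and the silyl group, whose silicon is Si3 with three hydrogens of its own. F4 and Si3 stand on neighbouring carbons, joined through C1-C9.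

The product side has two separate molecules. One is fluorosilane, `[F:4][SiH3:3]`, in which F4 is the fourth partner of Si3 beside the three hydrogens. The other is para-chlorostyrene, `[CH2:1]=[CH:9]c1ccc(Cl)cc1`, whose vinyl group is made up of C9 and C1.

Si3-F4 is the new bond: F4 passes from C9 to Si3. C9-F4 is lost, and Si3-C1 breaks, which parts the silyl group from the chain. C1-C9 rises to a double bond. C9 ends with one hydrogen, the ring and C1 as its partners, and its stereocentre is gone. C1 becomes a methylene end with two hydrogens.

The geometries come from B3LYP-D3(BJ)/def2-SVP and stay the same at both levels; all energies are electronic energies in the gas phase; reaction energies are differences between the separate, relaxed molecules of the two sides. The reaction energy of this step is -15.3 kcal/mol at B3LYP/def2-SVP, -9.6 kcal/mol at B3LYP-D3(BJ)/def2-SVP: a shift of +5.7 kcal/mol. Within the class, over 158 counted steps, the median shift is +5.8 kcal/mol and eight of ten fall between +4.3 kcal/mol and +7.7 kcal/mol; this step, one of those counted, lies inside that span. For a further step of this class, its reaction energy at B3LYP/def2-SVP plus 5.8 kcal/mol stands for the one at B3LYP-D3(BJ)/def2-SVP; the margin is 1.9 kcal/mol (how far the span above reaches from its median); the margin is on the shift between the two levels alone, not on how accurate either level is. On this step: -15.3 kcal/mol plus 5.8 kcal/mol gives -9.5 kcal/mol; the calculation at B3LYP-D3(BJ)/def2-SVP has -9.6 kcal/mol, 0.1 kcal/mol away, inside the margin.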